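`[H]/N=[CH:5]/[C:7](=C)/[N:6]=[N:8]/N`

Four atoms, C5, C7, N6 and N8, make up the ring of reacting atoms at the saddle point of `[H]/N=[CH:5]/[C:7](=C)/[N:6]=[N:8]/N>>[H]/N=[CH:5]/[N:8](N)[N:6]=[C:7]=C`. In the reactant `[H]/N=[CH:5]/[C:7](=C)/[N:6]=[N:8]/N`, C7 carries three things: the imine carbon C5, a terminal methylene group, and N6 of the chain that runs on through N8 to an amino group. In the product `[H]/N=[CH:5]/[N:8](N)[N:6]=[C:7]=C` the imine carbon sits on N8, which keeps its amino group and its link to N6. The drawn structures thus ask for a shift of the imine group along the chain from C7 to N8. C7-C5 breaks, and C5-N8 forms. In the same step C7-N6 rises to a double bond, and N6-N8 drops to a single bond. C7 ends with two double bonds, one to N6 and one to the methylene carbon.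

The saddle point and the minima on both sides of it were optimised at B3LYP-D3(BJ)/def2-SVP in the gas phase; each of the other levels enters as a single point on these geometries. How high is the barrier of this shift, and how does the number differ when the level is changed? One convention comes ahead of the energies: unless something else is named, an energy here is an electronic energy at B3LYP-D3(BJ)/def2-SVP in the gas phase, and a barrier is counted from the minimum at the reactant end of the path.

The shifts come ahead of the barriers. With the same basis set, set against B3LYP-D3(BJ)/def2-SVP, B3LYP/def2-SVP//B3LYP-D3(BJ)/def2-SVP moves the barrier, counted from the minimum at the reactant end of the path, by 0.2 kcal/mol, which counts as about the same, both in electronic energy in the gas phase. For the remaining level the computed energies show that, set against B3LYP-D3(BJ)/def2-SVP, ωB97M-V/def2-TZVP//B3LYP-D3(BJ)/def2-SVP raises the barrier, counted from the minimum at the reactant end of the path, by 2.5 kcal/mol, both in electronic energy in the gas phase.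

The barriers themselves stand in the same order of levels. At the geometry's own level the calculation finds a 67.7 kcal/mol barrier in electronic energy above the minimum at the reactant end of the path at B3LYP-D3(BJ)/def2-SVP in the gas phase. The single points at the second level yield a 67.9 kcal/mol barrier in electronic energy above the minimum at the reactant end of the path at B3LYP/def2-SVP//B3LYP-D3(BJ)/def2-SVP in the gas phase. The third level's single points yield a 70.1 kcal/mol barrier in electronic energy above the minimum at the reactant end of the path at ωB97M-V/def2-TZVP//B3LYP-D3(BJ)/def2-SVP in the gas phase.

What separates the two minima in energy? The optimised structures have a reaction energy in electronic energy between the minima at the two ends of the path at B3LYP-D3(BJ)/def2-SVP in the gas phase that comes to 15.4 kcal/mol. Next stands a reaction energy in electronic energy between the minima at the two ends of the path at B3LYP/def2-SVP//B3LYP-D3(BJ)/def2-SVP in the gas phase that comes to 15.3 kcal/mol. The series closes with a reaction energy in electronic energy between the minima at the two ends of the path at ωB97M-V/def2-TZVP//B3LYP-D3(BJ)/def2-SVP in the gas phase that comes to 17.7 kcal/mol.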